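We start at the left end of `Cn1ccnc1[S:8][c:10]1cnc(-c2ccc(Cl)cc2)[n:3][c:2]1-[c:6]1[c:7]([OH:5])ccc[cH:9]1`, compound P, and walk along it with a finger on the board. A methyl group sits on a nitrogen of an imidazole, and the imidazole carbon between its nitrogens holds S8. From S8 we step onto C10 of a pyrimidine, whose carbon between the nitrogens carries a chlorophenyl group. C10 is bonded to C2, and C2-C6 leads out to a phenol ring, our moving part. Both geometries and energies come from OrbMol v2, which is a neural network potential. Beside it we draw `O=C(C[S:16][c:19]1nn[n:15][n:13]1-[c:11]1[c:14]([Cl:12])ccc(F)[cH:18]1)Nc1ccccc1[N+](=O)[O-]`, compound Q, and again we walk in from the far end. A benzene ring with a nitro group passes through an amide nitrogen to the carbonyl, then to a methylene group and S16. S16 sits on C19 of a tetrazole, and N13 of that tetrazole reaches out through N13-C11 to a benzene ring with fluorine on the carbon beyond C18. The step, each time, is a rotation around the bond between two aromatic rings, through the plane. Both axes join a benzene ring to a nitrogen heterocycle, and both heterocycles carry a sulfur-linked chain. The axis itself differs: carbon to carbon out of a pyrimidine in compound P, nitrogen to carbon out of a tetrazole in compound Q.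

We take compound P first. Next to the axis of compound P, N3 is bare, C10 bears a sulfur substituent, C9 bears a hydrogen and C7 bears a hydroxy group. Which atoms meet on the way through? Going through the plane brings C10 of compound P past C9 and N3 past C7. The twist of one ring against the other of compound P moves from about 35° through 9° at the saddle to about 40°. Where C10 of compound P passes C9, S8···H9 closes to 2.36 Å at the transition state, and at the transition state, where N3 of compound P meets C7, N3···H5 is down to 1.65 Å. The dihedral angle C10-C2-C6-C7 of compound P measures 171° at the saddle point. C2-C6 of compound P goes from 1.48 Å before the turn to 1.49 Å at the transition state and to 1.48 Å after the turn, and the angle C2-C6-C9 of compound P goes from 121° before the turn to 122° at the saddle and to 121° after the turn. A turn about C7-O5 of compound P comes with the motion. The potential was trained to match ωB97M-V/def2-TZVPD.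

Now we move to the other half of the board. Next to the axis of compound Q, C19 bears a sulfur substituent, N15 is bare, C14 bears a chlorine and C18 bears a hydrogen. In the flat form of compound Q C19 lines up with C18, and N15 with C14. Before the turn the twist about N13-C11 of compound Q is about 75°, at the transition state 1°, after the turn about 75°. Where C19 of compound Q passes C18, the nearest approach is S16···H18 at 2.31 Å, and where N15 of compound Q passes C14, N15···Cl12 closes to 2.84 Å at the transition state. The torsion angle C19-N13-C11-C14 of compound Q measures -179° at the transition state. The angle N13-C11-C14 of compound Q reads 124° in the transition structure, against 120° before the turn and 120° after the turn, and before the turn N13-C11 of compound Q is 1.42 Å, at the saddle point 1.43 Å, after the turn 1.42 Å.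

We leave the geometry and draw the energy axis. Energies are gas-phase electronic energy, measured from the starting form. On it we mark a saddle point 4.5 kcal/mol above the start for compound P and write an 11.0 kcal/mol barrier for compound Q. A single starting conformer stands behind each barrier. The second minimum of compound P sits 2.1 kcal/mol above the first, and from there we read a barrier of 2.4 kcal/mol for the way back of compound P. A single way over the top was located in each molecule, and others may exist. The end of compound Q lies at 0.3 kcal/mol against the start, which counts as level. How far apart do the barriers stand? From compound P to compound Q the barrier goes up by 6.5 kcal/mol. We keep both full drawings in view here, with the imidazole and chlorophenyl group on the one board and the nitro-bearing anilide chain on the other. These are different molecules, so a gap in barrier need not come from the axis alone.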